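Start with what the drawing itself can vouch for: `CCOC(=O)C[S:1]C.CC(=O)[CH2:6][Br:9]>>CCOC(=O)C[S@+:1](C)[CH2:6]C(C)=O.[Br-:9]`. S1 is a sulfide sulfur with two carbon arms, a methyl group and a methylene group that leads on to an ethyl ester group. C6 is a methylene carbon that carries Br9 on one side and the carbonyl carbon of a ketone on the other. The step drawn here, read from left to right, is a bimolecular alkylation of a sulfide by an alkyl halide to a sulfonium salt. So S1-C6 forms and C6-Br9 breaks, and two neutral molecules become a sulfonium cation and a bromide anion.

What would someone expect who sees only these structures? The forecaster reasoned that the ester group would slightly reduce the nucleophilicity of S1. It thought that soft and polarizable sulfur would remain a good nucleophile toward an alkyl bromide. The forecaster judged that the electrophile would be the more decisive part. The carbonyl pi system next to C6 should delocalize the building negative charge in the transition state, and bromide should be a good leaving group. The forecaster expected these factors to bring the barrier below that of a generic alkyl bromide alkylation. For the reaction energy, the forecaster reasoned that the ketone arm would slightly destabilize the sulfonium, and it reasoned that the continuum would favour the charged products. It expected a net release of energy.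

What does the saddle point cost, and from which zero is that cost counted? Barriers are counted from the separated molecules; unless something else is named they are given in electronic energy, in a conductor-like polarizable continuum model of acetonitrile, at ωB97M-V/def2-TZVP//B3LYP-D3(BJ)/ma-def2-SVP (with p functions on hydrogen); the geometries were optimised in that medium too. The calculation gives a barrier of 15.7 kcal/mol in electronic energy above the separated molecules at ωB97M-V/def2-TZVP//B3LYP-D3(BJ)/ma-def2-SVP (with p functions on hydrogen) in a conductor-like polarizable continuum model of acetonitrile. The blind forecast of 17.0 kcal/mol for the barrier in electronic energy above the separated molecules at ωB97M-V/def2-TZVP//B3LYP-D3(BJ)/ma-def2-SVP (with p functions on hydrogen) in a conductor-like polarizable continuum model of acetonitrile was 1.3 kcal/mol too high, which counts as a hit.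

What becomes of that figure once the molecules vibrate? The next kind of energy carries a barrier of 16.4 kcal/mol in electronic energy with zero-point energy above the separated molecules at ωB97M-V/def2-TZVP//B3LYP-D3(BJ)/ma-def2-SVP (with p functions on hydrogen) in a conductor-like polarizable continuum model of acetonitrile. Enthalpy comes with a barrier of 16.4 kcal/mol in enthalpy above the separated molecules at ωB97M-V/def2-TZVP//B3LYP-D3(BJ)/ma-def2-SVP (with p functions on hydrogen) in a conductor-like polarizable continuum model of acetonitrile. A sceptic has to ask about free energy next, and the harmonic treatment yields a barrier of 29.4 kcal/mol in free energy (harmonic, 1 atm) above the separated molecules at ωB97M-V/def2-TZVP//B3LYP-D3(BJ)/ma-def2-SVP (with p functions on hydrogen) in a conductor-like polarizable continuum model of acetonitrile.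

How much hangs on the soft vibrations? The treatment of low modes after Grimme places each vibration's entropy between that of a harmonic oscillator and that of a free rotor, the closer to the rotor the softer the vibration, and it leaves zero-point energy and enthalpy harmonic. That treatment yields a barrier of 30.1 kcal/mol in free energy (low modes after Grimme, 1 atm) above the separated molecules at ωB97M-V/def2-TZVP//B3LYP-D3(BJ)/ma-def2-SVP (with p functions on hydrogen) in a conductor-like polarizable continuum model of acetonitrile.

And the standard state? Harmonic vibrations at the other standard state give a barrier of 27.5 kcal/mol in free energy (harmonic, 1 M) above the separated molecules at ωB97M-V/def2-TZVP//B3LYP-D3(BJ)/ma-def2-SVP (with p functions on hydrogen) in a conductor-like polarizable continuum model of acetonitrile. The low-mode treatment there comes to a barrier of 28.2 kcal/mol in free energy (low modes after Grimme, 1 M) above the separated molecules at ωB97M-V/def2-TZVP//B3LYP-D3(BJ)/ma-def2-SVP (with p functions on hydrogen) in a conductor-like polarizable continuum model of acetonitrile.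

Does the figure depend on the functional? Keeping the structures of the saddle point and of the minima on both sides as B3LYP-D3(BJ)/ma-def2-SVP (with p functions on hydrogen) gave them, the barrier in electronic energy above the separated molecules in a conductor-like polarizable continuum model of acetonitrile is 7.7 kcal/mol at B3LYP-D3(BJ)/ma-def2-SVP (with p functions on hydrogen), 15.4 kcal/mol at M06-2X/def2-TZVP, 16.9 kcal/mol at ωB97X-D/def2-TZVP and 15.7 kcal/mol at ωB97M-V/def2-TZVP.

Where does the step lead, once the saddle point is passed? The path ends with a -3.4 kcal/mol reaction energy in electronic energy between the minima at the two ends of the path at B3LYP-D3(BJ)/ma-def2-SVP (with p functions on hydrogen) in a conductor-like polarizable continuum model of acetonitrile. The same path shows a -3.8 kcal/mol reaction energy in electronic energy between the minima at the two ends of the path at ωB97M-V/def2-TZVP//B3LYP-D3(BJ)/ma-def2-SVP (with p functions on hydrogen) in a conductor-like polarizable continuum model of acetonitrile. The two sides show a -3.5 kcal/mol reaction energy in electronic energy between the separate, relaxed molecules of the two sides at ωB97M-V/def2-TZVP//B3LYP-D3(BJ)/ma-def2-SVP (with p functions on hydrogen) in a conductor-like polarizable continuum model of acetonitrile. The blind forecast of -4.0 kcal/mol for the reaction energy in electronic energy between the separate, relaxed molecules of the two sides at ωB97M-V/def2-TZVP//B3LYP-D3(BJ)/ma-def2-SVP (with p functions on hydrogen) in a conductor-like polarizable continuum model of acetonitrile was 0.5 kcal/mol too low, which counts as a hit.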